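The trifluoromethyl member is drawn as `FC(F)(F)[C:2]([CH:1]=[C:5]=[O:8])=[O:9].Cl[C:7]#[CH:6]>>FC(F)(F)[c:2]1[cH:1][c:5](=[O:8])[cH:6][c:7](Cl)[o:9]1`, and the chloro member as `Cl[C:2]([CH:1]=[C:5]=[O:8])=[O:9].Cl[C:7]#[CH:6]>>Cl[c:2]1[cH:1][c:5](=[O:8])[cH:6][c:7](Cl)[o:9]1`.

As drawn, from left to right, either reaction is a [4+2] cycloaddition of an alpha-oxoketene with an alkyne to a 4H-pyran-4-one.

The trifluoromethyl member and the chloro member share one alkyne and one reacting chain. The alkyne carries chlorine on C7 and hydrogen on C6. In each alpha-oxoketene, C1 bears hydrogen and links the ketene carbon C5, doubly bonded to O8, to the carbonyl carbon C2, doubly bonded to O9. The chain O9, C2, C1, C5 is the four-atom part of the cycloaddition, and C7 and C6 of the alkyne are the two-atom part. Two bonds form in either member: O9-C7 and C5-C6. As drawn, no bond breaks between any pair of atoms. Within the chain, O9-C2 drops to a single bond, C1-C5 drops to a single bond, and C2-C1 rises to a double bond; C7-C6, triple in the alkyne, is a double bond in the product. The one group that is changed sits on C2: a trifluoromethyl group in the trifluoromethyl member, a chlorine atom in the chloro member. C2 forms no new bond itself; it stands next to O9, an atom that gains a bond. Each product is a six-membered ring with one oxygen. Its ring atoms are O9, C2, C1, C5, C6 and C7, with O8 as the carbonyl oxygen on C5, chlorine on C7 and the changed group on C2.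

The two barriers have the same kind of zero: the separated molecules; both media use one set of geometries, optimised in the gas phase; the barriers are given in electronic energy, all of them at B3LYP-D3(BJ)/def2-SVP; which barrier is the lower is said only for gaps over 1.0 kcal/mol. The trifluoromethyl member's barrier stands at 13.2 kcal/mol and the chloro member's at 16.2 kcal/mol in the gas phase; the gap is 3.0 kcal/mol, and the lower barrier is the trifluoromethyl member's. The trifluoromethyl member comes to a barrier of 15.1 kcal/mol in a conductor-like polarizable continuum model of acetonitrile, the chloro member to one of 16.0 kcal/mol: 0.9 kcal/mol apart, and so too close to call. The trifluoromethyl member's barrier moves by +1.9 kcal/mol from the gas phase to the conductor-like model of acetonitrile, the chloro member's by -0.2 kcal/mol; the gap between the two, counted as the chloro member's barrier less the trifluoromethyl member's, changes from +3.0 kcal/mol to +0.9 kcal/mol, by 2.1 kcal/mol. Across 299 counted pairs of 216 reactions in this class, a single barrier moves by a median of 2.6 kcal/mol, the gap of a pair by a median of 0.4 kcal/mol, signs left aside; eight of ten gaps stay within 0.7 kcal/mol; counted over the 196 pairs whose gap is called in the gas phase: the same order in the conductor-like model of acetonitrile in 170, the other order in 2, too close to call in 24; the count takes in this pair too. Should a further pair of this class come up, the gap in the gas phase carries over to the conductor-like model of acetonitrile as it is, within 0.7 kcal/mol in eight cases of ten; a barrier by itself moves by 2.6 kcal/mol in the median, at least twice as far as a gap (0.4 kcal/mol); the 0.7 kcal/mol comes from the spread of the gaps' moves and says nothing of the error of the continuum model. Here the gap moves by 2.1 kcal/mol, which is beyond the allowance of 0.7 kcal/mol; the trifluoromethyl member has the lower barrier in the gas phase; in the conductor-like model of acetonitrile the two are too close to call.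

How often such an estimate holds was counted on some computed cases of the class; for further cases it may hold less often.

With the geometries unchanged, a better level, ωB97M-V/def2-TZVP, gives gas-phase barriers of 21.2 kcal/mol for the trifluoromethyl member and 24.0 kcal/mol for the chloro member.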